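`Oc1n[c:9]([NH2:7])[n:4][nH]1`

Question: how high is the barrier for moving H7 from N7 to N4 in this hydroxy-substituted ring, and what does the transition state look like?

The forecaster could see the structures, the bonds that change, the level and the medium; it could see no number of the calculation. The reaction as drawn is `Oc1n[c:9]([NH2:7])[n:4][nH]1>>O[c+]1[n-][c+:9]([NH-:7])[nH:4][nH]1`. The ring has five atoms, three nitrogens and two carbons. C9 carries the amino group with N7 and is bonded to the ring nitrogen N4, and the other ring carbon carries the hydroxy group. H7 starts on N7 and ends on N4, so the N7-H7 bond breaks and the N4-H7 bond forms. The product as drawn has positive formal charges on C9 and on the carbon with the hydroxy group. It has negative formal charges on N7 and on the ring nitrogen bonded to both carbons.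

From these structures one would expect a hydrogen shift between two nitrogens that share the carbon C9. The forecaster pictured a four-membered cyclic transition state with H7 between N7 and N4. It reasoned that the ring would fix the N7-C9-N4 angle and would keep the proton off a straight line. The forecaster concluded that this bent passage would be costly whatever the substituents. It mistakenly judged that the product would carry separated charges on a ring that had been neutral and well delocalized; the drawn charges are only formal, and the product is a neutral imine tautomer that can be written without them. The forecaster reasoned that nothing around the molecule would screen those supposed charges. It expected the step to be strongly uphill for that reason, and it expected this supposed charge separation to raise the barrier further. A strongly endothermic step should resemble the product at its transition state. The forecaster concluded that the transition state would be late. H7 should then stand closer to N4 than to N7, with the N7-H7 bond stretched. The forecaster also guessed a figure for the barrier and for each of the two bonds to H7.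

Now the energies. Unless something else is named, an energy here is an electronic energy at ωB97M-V/def2-TZVP on geometries from B3LYP-D3(BJ)/def2-SVP in the gas phase, and a barrier is counted from the minimum at the reactant end of the path. For the step as a whole, the calculation gives a reaction energy in electronic energy between the minima at the two ends of the path at ωB97M-V/def2-TZVP//B3LYP-D3(BJ)/def2-SVP in the gas phase that comes to 17.8 kcal/mol. The climb comes out as a barrier of 65.9 kcal/mol in electronic energy above the minimum at the reactant end of the path at ωB97M-V/def2-TZVP//B3LYP-D3(BJ)/def2-SVP in the gas phase. The blind forecast of 47.0 kcal/mol for the barrier in electronic energy above the minimum at the reactant end of the path at ωB97M-V/def2-TZVP//B3LYP-D3(BJ)/def2-SVP in the gas phase lies 18.9 kcal/mol under the calculated value.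

Next comes the course of the shift. The path runs in one stage, and along the path N7-H7 and N4-H7 change together. The motion of H7 between the two nitrogens carries a single imaginary frequency of 1863i cm-1. The computed path opens with N7-H7 measuring 1.01 Å at the reactant end of the path. For the breaking bond the optimised structure then has N7-H7 measuring 1.45 Å at the transition state. The forecast of 1.38 Å for N7-H7 is 0.07 Å shorter than the calculated value and counts as a hit. On the forming side, the calculation has N4-H7 measuring 1.30 Å. The forecast of 1.28 Å for N4-H7 is 0.02 Å shorter than the calculated value and counts as a hit. The shift closes with N4-H7 measuring 1.02 Å at the product end of the path. Within the motion itself, N4-H7 makes up 44% of the stretching of the two forming and breaking bonds in the imaginary mode, and N7-H7 makes up 56% of the stretching of the two forming and breaking bonds in the imaginary mode.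

The last question concerns the look of the saddle point. By bond order is meant the Wiberg bond order in the IAO basis, by charge the IAO charge, at B3LYP-D3(BJ)/def2-SVP. The two bonds to H7 come out with a bond order of 0.47 for N4-H7 at the transition state and a bond order of 0.38 for N7-H7. The two bonds around C9 come out with a bond order of 1.26 for C9-N4 and a bond order of 1.44 for N7-C9. N4-H7 has made 53% of its change in bond order, and N7-H7 has made 58% of its change in bond order. The two forming and breaking bonds have made 56% of their change in bond order on average, and the calculation adds a synchronicity of 0.95 at the transition state. The blind forecast that the transition state would be late does not hold: the transition state is central.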